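The bonds that have to be made and broken can be read straight off the drawing: `CC(=O)N[C@H]1C[C@@H:7]2[CH:6]=[N:2][C@@:1]1(C)[N:9]=[N:8]2>>CC(=O)N[C@H]1C[CH:7]=[CH:6][N:2]=[C:1]1C.[N:8]#[N:9]`. Two bonds break, C1-N9 and N8-C7. Nothing new is joined between atoms that were apart; every other change is a change of bond order between atoms that stay neighbours. C1-N2 rises to a double bond. C7-C6 rises to a double bond. C6-N2 drops to a single bond. N9-N8 goes from the double bond of the bridge to the triple bond of dinitrogen, which leaves as `N#N`.

Look at the starting material as a cage with two bridgehead atoms, C1 and C7. Three bridges of two atoms each run between them. One is N9 and N8, joined by a double bond. One is N2 and C6, also joined by a double bond. The third is a methylene group and the carbon that carries the acetamide group. The bridgeheads differ as drawn: C1 holds a methyl group, and C7 holds a hydrogen. So the two bonds that break start from two different carbons.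

Take the nitrogen bridge away and one six-membered ring remains, made of C1, N2, C6, C7, the methylene carbon and the acetamide carbon. That ring is the product, `CC(=O)N[C@H]1C[CH:7]=[CH:6][N:2]=[C:1]1C`, with its two double bonds on either side of the single bond C6-N2. How high is the pass that joins these two sides?

Energies are electronic, at B3LYP-D3(BJ)/def2-SVP; the barrier is counted from the minimum at the reactant end of the path; each number in a solvent rests on single points at the gas-phase geometries and is set against the gas phase; 0.5 kcal/mol or less counts as about the same. For this loss of dinitrogen the calculation gives a barrier of 6.8 kcal/mol in the gas phase. The saddle point in question is the one that links the cage to the ring and dinitrogen. In the conductor-like model acetonitrile raises the barrier by 1.7 kcal/mol and toluene raises it by 1.0 kcal/mol. C1 and C7 remain the two ends of the departing nitrogen bridge. In SMD acetonitrile raises the barrier by 2.1 kcal/mol and toluene raises it by 1.1 kcal/mol. For each solvent the two continuum models, the conductor-like one and SMD, give barriers within 0.5 kcal/mol of each other. The bonds to the methyl group on C1 and to the acetamide group stay as drawn. The charges are IAO charges. The labelled atoms are the bridgeheads C1 and C7, the ring nitrogen N2, the ring carbon C6 and the bridge nitrogens N8 and N9; at them C1-N9 and N8-C7 break, C1-N2 and C7-C6 rise to double bonds, C6-N2 drops to a single bond and N9-N8 becomes a triple bond. At the transition state the labelled atoms bear about as much charge, signs aside, as at the reactant end of the path. In every 100 steps computed alike whose labelled atoms bear about as much charge, signs aside, at the transition state, acetonitrile in the conductor-like model lowers the barrier in 51, raises it in 16 and leaves it about the same in 33: this step belongs to the 16 with the higher barrier; in SMD acetonitrile raises this step's barrier.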